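`CCC[C@@:5]1([N:6](C)C)[N:4]=[N:9]1`

C5-N4 and C5-N9 are the two bonds that break in `CCC[C@@:5]1([N:6](C)C)[N:4]=[N:9]1>>CCC[C:5][N:6](C)C.[N:4]#[N:9]`. As drawn, from left to right, this step is a loss of dinitrogen from a diazirine to a carbene. The reactant `CCC[C@@:5]1([N:6](C)C)[N:4]=[N:9]1` is a three-membered ring of C5, N4 and N9, in which N4 and N9 are joined by a double bond. C5 is the one carbon of this ring and carries two substituents: an unbranched propyl chain and a dimethylamino group, attached through N6, which bears two methyl groups. The product side consists of two separate molecules. In the carbene `CCC[C:5][N:6](C)C`, C5 is bonded to two atoms, the methylene carbon of the propyl chain and N6, and bears no hydrogen. Dinitrogen `[N:4]#[N:9]` consists of N4 and N9 alone, drawn with a triple bond between them. No bond forms between atoms that are unbonded in the reactant. By reaction energy is meant the difference between the separate, relaxed molecules of the two sides; the geometries come from B3LYP-D3(BJ)/def2-SVP and stay the same at both levels; electronic energies in the gas phase are used throughout. This step's reaction energy reads -14.1 kcal/mol at B3LYP-D3(BJ)/def2-SVP and -20.4 kcal/mol at ωB97M-V/def2-TZVP; the shift is -6.3 kcal/mol. For this class (107 counted steps), the median shift is -6.2 kcal/mol and eight of ten fall between -6.8 kcal/mol and -5.3 kcal/mol; this step, one of those counted, lies inside that span. For a further step of this class, the estimate of the reaction energy at ωB97M-V/def2-TZVP is the value at B3LYP-D3(BJ)/def2-SVP less 6.2 kcal/mol; the margin is 0.9 kcal/mol, as far as that span reaches from the median; what the margin covers is the shift's spread among the counted steps, not the error of either level. For this step the rule yields -14.1 kcal/mol less 6.2 kcal/mol, that is -20.3 kcal/mol; at ωB97M-V/def2-TZVP the calculation gives -20.4 kcal/mol, a gap of 0.1 kcal/mol, inside the margin.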